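The forecaster thought of a nitrone meeting an alkene with a carbonate oxygen on it when it saw this drawing on the board: `c1ccc([N+:3](=[CH2:9])[O-:4])cc1.COC(=O)O[CH:5]=[CH2:2]>>COC(=O)O[C@@H:5]1[CH2:9][N:3](c2ccccc2)[O:4][CH2:2]1`. The step drawn here, read from left to right, is a 1,3-dipolar cycloaddition of a nitrone to an alkene. Partner A is `[CH2:9]=[N+:3]([O-:4])c1ccccc1`, which bears N3, O4 and C9, and partner B is `[CH2:2]=[CH:5]OC(=O)OC`, which bears C2 and C5.

Let us read the drawing slowly before we reach for anything else. C9 is the methylene end of the dipole and is joined to N3, which carries the phenyl ring and O4. N3 bears the formal positive charge and O4 the formal negative one. On the other side, C5 carries the methoxycarbonyloxy group and C2 is the bare methylene end of the alkene. Two bonds form, C9-C5 and O4-C2, and that closes a five-membered ring running C9, N3, O4, C2, C5. C9-N3 drops to a single bond, and C5-C2 drops to a single bond as well.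

Now we follow the forecaster, with nothing on the board except these structures. The forecaster judged the alkene to be mildly activated. It reasoned that the phenyl on nitrogen would stabilise the dipole by conjugation and raise the barrier somewhat. The forecaster inferred a single figure for the barrier from those two thoughts.

Next come the lengths. The forecaster expected C9-C5 to be the shorter of the two forming bonds at the transition state and O4-C2 to be the longer. It reasoned that carbon-oxygen bonds should be longer by nature and that the oxygen end, which it took to be softer, should lag, but both premises are mistaken: carbon-oxygen bonds are by nature shorter than carbon-carbon bonds, and oxygen is harder than carbon.

That leaves the look of the transition state. The forecaster pictured both forming bonds still some way from their final values at the saddle point. It argued that the exothermicity of the step should place the transition state early.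

Now we bring in the calculation, and we begin by fixing our terms. Here the level is ωB97M-V/def2-TZVP//B3LYP-D3(BJ)/def2-SVP in the gas phase, energies are told in electronic energy and a barrier is measured from the complex of the two partners, save where something else is named. We take the two ends of the path, and between them the calculation has a reaction energy that comes to -32.6 kcal/mol between the minima at the two ends of the path, in electronic energy at ωB97M-V/def2-TZVP//B3LYP-D3(BJ)/def2-SVP in the gas phase.

How high is the climb on the way? We write down a barrier that comes to 17.0 kcal/mol above the complex of the two partners, in electronic energy at ωB97M-V/def2-TZVP//B3LYP-D3(BJ)/def2-SVP in the gas phase. The blind forecast of 15.0 kcal/mol for the barrier in electronic energy above the complex of the two partners at ωB97M-V/def2-TZVP//B3LYP-D3(BJ)/def2-SVP in the gas phase came out 2.0 kcal/mol too low, which counts as a hit.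

How close have the atoms come at the top? The transition state we are discussing is the exo one, with five reacting atoms in its ring. We start with the carbon-carbon contact and note its end point, C9-C5 at 1.55 Å at the product end of the path, and beside it C9-C5 at 2.16 Å at the transition state. The forecast of 2.20 Å for C9-C5 came out 0.04 Å too long, which counts as a hit.

The carbon-oxygen contact gets two entries of its own on the board: O4-C2 at 1.43 Å at the product end of the path, and then O4-C2 at 2.14 Å at the transition state. The forecast of 2.35 Å for O4-C2 came out 0.21 Å too long.

How far have the bonds come, then? For that question we need one convention: by bond order is meant the Wiberg bond order in the IAO basis, by charge the IAO charge, at B3LYP-D3(BJ)/def2-SVP. Along the path the bonds change in one stage. The bond order of C9-C5 at the transition state, 0.39, and that of O4-C2, 0.34, are about the same. Among the bonds already present in the partners we find a bond order of 1.34 for C9-N3 at the transition state, a bond order of 1.51 for C5-C2 and a bond order of 1.21 for N3-O4.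

We can put the forming bonds on a common scale as well. C9-C5 has made 40% of its change in bond order, and O4-C2 has made 36% of its change in bond order. At the transition state, C9-C5 and O4-C2 are about equally far along. On average the two forming bonds stand at 38% of their change in bond order at the transition state. As for the position of the saddle point along the path, the blind forecast that the transition state would be early holds: the saddle point is early.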